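The 3-furyl member: `C=C/[CH:4]=[CH:7]\[CH:3]=[CH:9]/[CH2:8]c1ccoc1>>C=C[CH2:4]/[CH:7]=[CH:3]\[CH:9]=[CH:8]\c1ccoc1`. The hydroxymethyl member: `C=C/[CH:4]=[CH:7]\[CH:3]=[CH:9]/[CH2:8]CO>>C=C[CH2:4]/[CH:7]=[CH:3]\[CH:9]=[CH:8]\CO`. As drawn, from left to right, either reaction is a [1,5]-sigmatropic hydrogen shift. One thing differs between the two structures: the group on C8. In the 3-furyl member that group is a five-membered ring of four carbons and one oxygen, bound to C8 through a ring carbon that has no bond to the oxygen. In the hydroxymethyl member it is a methylene carbon carrying a hydroxyl group. The rest of each reactant is one open chain: a vinyl end on C4, the double bond between C4 and C7, C7 joined to C3, the double bond between C3 and C9, and C9 joined to C8, a methylene carbon holding H8. H8-C4 forms and H8-C8 breaks. In the same step C8-C9 rises to a double bond, C3-C7 rises to a double bond, C9-C3 drops to a single bond, and C7-C4 drops to a single bond. The changed group is bonded directly to C8, an atom of the breaking bond H8-C8. In each product C4 is a methylene carbon between the vinyl end and C7, C7 and C3 share a double bond, C9 and C8 share another, and the group stays on C8.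

The zero of both barriers is the reactant at its lowest located minimum; every barrier below is an electronic energy at B3LYP-D3(BJ)/def2-SVP; no structure is optimised anew in the solvent model: the geometries are the gas-phase ones; gaps of 1.0 kcal/mol or less are left uncalled. In the gas phase the calculation gives 36.4 kcal/mol for the 3-furyl member and 43.0 kcal/mol for the hydroxymethyl member; the gap is 6.6 kcal/mol, and the lower barrier is the 3-furyl member's. In a conductor-like polarizable continuum model of acetonitrile one finds a barrier of 37.3 kcal/mol for the 3-furyl member and of 42.5 kcal/mol for the hydroxymethyl member: the two lie 5.2 kcal/mol apart, and the 3-furyl member has the lower barrier. The barriers move by +0.9 kcal/mol for the 3-furyl member and by -0.5 kcal/mol for the hydroxymethyl member between the gas phase and the conductor-like model of acetonitrile; taken as the hydroxymethyl member's barrier less the 3-furyl member's, the gap is +6.6 kcal/mol in the gas phase and +5.2 kcal/mol in the conductor-like model of acetonitrile, a move of 1.4 kcal/mol. Over 243 counted pairs, made of 139 reactions of this class, the sizes of the moves have these medians: 0.6 kcal/mol for a barrier, 0.1 kcal/mol for a gap; for eight of ten gaps the move is 0.4 kcal/mol or less; of the 113 pairs whose gap is called in the gas phase, the order in the conductor-like model of acetonitrile is the same in 105, the reverse in none and too close to call in 8; the class's count takes in this pair too. Should a further pair of this class come up, what the gap is in the gas phase serves as the estimate in the conductor-like model of acetonitrile, and eight of ten stay within 0.4 kcal/mol of that; a single barrier is another matter: its median move, 0.6 kcal/mol, is at least twice the gap's, 0.1 kcal/mol; the 0.4 kcal/mol comes from the spread of the gaps' moves and says nothing of the error of the continuum model. Worked on this pair: a move of 1.4 kcal/mol, beyond the allowance of 0.4 kcal/mol; the order of the two holds, with the 3-furyl member the lower in the gas phase as in the conductor-like model of acetonitrile.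

How often such an estimate holds was counted on some computed cases of the class; for further cases it may hold less often.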